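`O=[S:4]1(=O)[CH2:7][CH:5]=[CH:8][C@H:1]1c1ccc(Br)cc1>>O=[S:4]=O.Brc1ccc(/[CH:1]=[CH:8]/[CH:5]=[CH2:7])cc1`

`O=[S:4]1(=O)[CH2:7][CH:5]=[CH:8][C@H:1]1OC(F)(F)F>>O=[S:4]=O.FC(F)(F)O/[CH:1]=[CH:8]/[CH:5]=[CH2:7]`

One class holds both reactions shown: taken from left to right as drawn, either one is a cheletropic loss of sulfur dioxide from a 3-sulfolene to a diene.

The 4-bromophenyl member and the trifluoromethoxy member start from the same five-membered ring: one sulfur carrying two oxygens, four ring carbons and one ring double bond. Each left-hand side is that single ring molecule with one group on it. Each right-hand side is two molecules, sulfur dioxide and an open-chain diene. Reading the drawings, I see the same bond changes in both. C7-S4 and C1-S4 break, and S4 ends up with only its two oxygens. C7-C5 rises to a double bond, C8-C1 rises to a double bond, and C5-C8 drops to a single bond. The chain of C1, C8, C5 and C7 is what remains of the ring as the diene.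

One group is changed, and it stands on C1. In the 4-bromophenyl member, C1 carries the aryl ring, bonded through one of its carbons. In the trifluoromethoxy member, C1 carries an oxygen, and that oxygen carries a carbon with three fluorines. C1 is an atom whose bonds change, and the group is directly on it on each side: on the left, on the ring carbon bonded to S4; on the right, on the end carbon of the diene, double-bonded to C8.

Reactants and products keep the structures optimised at B3LYP-D3(BJ)/def2-SVP, where their harmonic frequencies are computed as well; only the kind of energy changes; level and medium stay B3LYP-D3(BJ)/def2-SVP and the gas phase; either member's reaction energy is a difference between the separate, relaxed molecules of the two sides: right-hand side less left-hand side; which member has the lower, that is the more negative, reaction energy is said only for differences above 1.0 kcal/mol; free energy is meant at 298.15 K, with each molecule as an ideal gas at 1 atm; one molecule ends as two in both reactions: translation and rotation are gained at the cost of vibration, a gain of entropy that the free energy counts and the electronic energy does not.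

The 4-bromophenyl member has a reaction energy of 3.4 kcal/mol in electronic energy, the trifluoromethoxy member one of 0.8 kcal/mol; the trifluoromethoxy member's reaction energy is the lower of the two, by 2.6 kcal/mol.

The reaction energies in free energy are -13.0 kcal/mol (the 4-bromophenyl member) and -16.0 kcal/mol (the trifluoromethoxy member); the difference comes to 3.0 kcal/mol, and the lower value belongs to the trifluoromethoxy member.

On paper, the trifluoromethoxy member's reaction forwards and the 4-bromophenyl member's backwards add up to an exchange, whose energy is the trifluoromethoxy member's reaction energy less the 4-bromophenyl member's.

On going from electronic energy to free energy the reaction energy of the 4-bromophenyl member shifts by -16.4 kcal/mol, the one of the trifluoromethoxy member by -16.8 kcal/mol: the difference goes from -2.6 kcal/mol to -3.0 kcal/mol, a change of 0.4 kcal/mol.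

The count for this class covers 365 pairs built from 285 reactions: one reaction energy shifts by 16.4 kcal/mol and a pair's difference by 0.4 kcal/mol (median sizes); in eight pairs out of ten the difference changes by 0.8 kcal/mol at most; a lower member can be named in electronic energy in 269 pairs: in free energy the same member is lower in 248, the other in none, and the call is too close in 21; this pair is part of that count.

Looking ahead to the next pair of this class, take the difference in free energy to be its value in electronic energy: within 0.8 kcal/mol of that value eight times out of ten; in 248 of the 269 ranked pairs the lower member stays the same; for a single reaction energy the median shift is 16.4 kcal/mol, two times the difference's 0.4 kcal/mol or more; the counts compare one setting with the other and give no verdict on the harmonic treatment.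

The rule, applied to this pair, misses by 0.4 kcal/mol, within the 0.8 kcal/mol allowed; and the trifluoromethoxy member keeps the lower reaction energy from electronic energy to free energy.

How often such an estimate holds was counted on some computed cases of the class; for further cases it may hold less often.

B3LYP-D3(BJ)/def2-SVP puts the electronic reaction energies too low: on the same geometries ωB97M-V/def2-TZVP gives +13.6 kcal/mol for the 4-bromophenyl member and +10.8 kcal/mol for the trifluoromethoxy member.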